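`[CH3:5][OH:6].N#Cc1cccc([C:1](C(F)(F)F)=[O:7])c1`

H5-C1 and H6-O7 have to be made, and H5-C5 and O6-H6 have to be broken, in the reaction as drawn: `[CH3:5][OH:6].N#Cc1cccc([C:1](C(F)(F)F)=[O:7])c1>>[CH2:5]=[O:6].N#Cc1cccc([C@@H:1](C(F)(F)F)[OH:7])c1`. The step drawn here, read from left to right, is an uncatalysed transfer of two hydrogens from an alcohol to a carbonyl group.

What are the two molecules? The alcohol `[CH3:5][OH:6]` is methanol: C5 carries three hydrogens, H5 among them, and is bonded to O6, which carries H6. The carbonyl compound `N#Cc1cccc([C:1](=[O:7])C(F)(F)F)c1` is a ketone. Its carbonyl carbon C1 is double-bonded to O7 and bears a trifluoromethyl group and a benzene ring. That ring carries a cyano group, and one ring carbon stands between the carbon bearing the cyano group and the carbon bonded to C1.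

Which hydrogen ends on which atom? H5 is bonded to C5 on the left of the drawing and to C1 on the right. H6 is bonded to O6 on the left and to O7 on the right.

What happens to the two carbon-oxygen bonds? C5-O6 rises to a double bond, and C1-O7 drops to a single bond.

What is new in the products? One product is formaldehyde, `[CH2:5]=[O:6]`, in which C5 bears its two remaining hydrogens. The other, `N#Cc1cccc([C@H:1]([OH:7])C(F)(F)F)c1`, is a secondary alcohol: C1 now bears the former H5 and the hydroxyl oxygen O7 with the former H6, and it is drawn as a stereocentre of one configuration.

The two barriers told here count from the separated molecules; in this class two molecules meet at the saddle point; all at B3LYP-D3(BJ)/def2-SVP in the gas phase, the geometries and harmonic frequencies too. At absolute zero the vibrations still hold energy, the zero-point energy; its change up to the saddle point corrects the electronic barrier.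

This step's barrier goes from 20.5 kcal/mol in electronic energy to 17.6 kcal/mol with zero-point energy: by -2.9 kcal/mol. 131 of this class's steps give a median correction of -2.4 kcal/mol; their middle four fifths span -2.9 kcal/mol to -2.0 kcal/mol; the step told here lies at the lower end of that range.

To estimate a further step of this class, take 2.4 kcal/mol off its electronic barrier and expect to be within 0.5 kcal/mol, as for at least four in five counted steps. Checked on this step itself: 18.1 kcal/mol from the rule, 17.6 kcal/mol from the calculation, a distance of 0.5 kcal/mol, inside the margin. This step's electronic barrier is better taken from ωB97M-V/def2-TZVP, which on the same geometries gives 29.6 kcal/mol.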